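Step to keep for later: `N#CC[N:4]=[N+:8]=[N-:9].COC(=O)[C:6]#[C:2]C(F)(F)F>>COC(=O)[c:6]1[n:4](CC#N)[n:8][n:9][c:2]1C(F)(F)F`. As drawn, from left to right, this step is a 1,3-dipolar cycloaddition of an azide to an alkyne.

Start with what sits on the reacting atoms. In the azide, N4 carries a methylene that leads on to a cyano group, so this molecule is cyanomethyl azide. The nitrogen chain runs N4, N8, N9: N8 is the middle atom with the formal plus charge, and N9 is the terminal atom with the formal minus charge and no substituent. The alkyne has a different group at each end of its triple bond. C6 bears the methyl ester, attached through the carbonyl carbon of the ester group. C2 bears a trifluoromethyl group. Neither alkyne carbon carries a hydrogen. As drawn, N4 pairs with C6 and N9 pairs with C2. Two bonds form, N4-C6 and N9-C2, one at each end of the azide chain. N8 gains no new partner. C6-C2, drawn as a triple bond in the alkyne, is a ring bond in the product, and N8-N9 is a ring bond there as well. What is new in the product is a five-membered triazole ring with three adjacent nitrogens and two carbons. The cyanomethyl group stands on N4, the ester group on the neighbouring C6, and the trifluoromethyl group on C2, which is bonded to N9.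

Barriers from the separated molecules, in electronic energy, in the gas phase, on geometries optimised at B3LYP-D3(BJ)/def2-SVP. At B3LYP-D3(BJ)/def2-SVP this step's barrier is 8.0 kcal/mol, at ωB97M-V/def2-TZVP 13.9 kcal/mol: a move by +5.9 kcal/mol. Among the 131 steps of its class computed alike the median move is +5.8 kcal/mol; between +5.1 kcal/mol and +6.7 kcal/mol lie eight of ten: this step lies inside that span. The barrier at B3LYP-D3(BJ)/def2-SVP with the class's median added came within 0.9 kcal/mol of the barrier at ωB97M-V/def2-TZVP in eight of ten or more of these steps: allow for as much on a next step of the class. For this step the sum is 13.8 kcal/mol and the barrier at ωB97M-V/def2-TZVP 13.9 kcal/mol: 0.1 kcal/mol apart, within the allowance; with nothing added the two barriers lie 5.9 kcal/mol apart; this step is one of the 131 steps counted.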